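`C=[C:1]1[N:7]=[N:9][C:6](C)=[C:4]1C`

The step breaks one bond, C1-N7, and forms none; the other changes are shifts of bond order among atoms that stay joined. The reactant `C=[C:1]1[N:7]=[N:9][C:6](C)=[C:4]1C` is a five-membered ring in which C1 carries a methylene group outside the ring, N7 and N9 are joined by a double bond, and C6 and C4 each bear a methyl group. Once C1-N7 breaks, the ring is open and N7 becomes the end of a chain. In the product `C=[C:1]=[C:4](C)[C:6](C)=[N+:9]=[N-:7]` C1-C4 rises to a double bond, so C1 now holds two double bonds, one to the methylene carbon and one to C4. C6-C4 drops to a single bond and links the two parts of the chain. C6-N9 rises to a double bond, and the drawing places a formal positive charge on N9 and a formal negative charge on the terminal N7. At the saddle point the reacting atoms C1, N7, N9, C6 and C4 form a ring of five atoms. The saddle point and the minima on both sides of it were optimised at B3LYP-D3(BJ)/def2-SVP, and every other level enters as a single point on those geometries. Two questions are open. How high is the barrier to opening the ring at the level of the geometries, and where does the open chain lie relative to the ring? What do the other levels give for the same two quantities? A convention comes before the values: energies are given in electronic energy at B3LYP-D3(BJ)/def2-SVP in the gas phase, unless something else is named, and a barrier is counted from the minimum at the reactant end of the path. For the ring opening the calculation finds a barrier of 47.0 kcal/mol in electronic energy above the minimum at the reactant end of the path at B3LYP-D3(BJ)/def2-SVP in the gas phase. The open chain is reached with a reaction energy of 29.4 kcal/mol in electronic energy between the minima at the two ends of the path at B3LYP-D3(BJ)/def2-SVP in the gas phase. The next level differs in name by the dispersion term alone, and it yields a barrier of 47.2 kcal/mol in electronic energy above the minimum at the reactant end of the path at B3LYP/def2-SVP//B3LYP-D3(BJ)/def2-SVP in the gas phase. Its value for the whole step is a reaction energy of 28.9 kcal/mol in electronic energy between the minima at the two ends of the path at B3LYP/def2-SVP//B3LYP-D3(BJ)/def2-SVP in the gas phase. As for the part of the correction itself, at B3LYP-D3(BJ)/def2-SVP, in electronic energy, the D3(BJ) dispersion term moves the barrier, counted from the minimum at the reactant end of the path, by 0.2 kcal/mol, which counts as about the same. The remaining level has another functional and another basis set, and the single points there return a barrier of 53.5 kcal/mol in electronic energy above the minimum at the reactant end of the path at ωB97M-V/def2-TZVP//B3LYP-D3(BJ)/def2-SVP in the gas phase. Between ring and chain this level has a reaction energy of 34.6 kcal/mol in electronic energy between the minima at the two ends of the path at ωB97M-V/def2-TZVP//B3LYP-D3(BJ)/def2-SVP in the gas phase. Set against the level of the geometries, going from B3LYP-D3(BJ)/def2-SVP to ωB97M-V/def2-TZVP//B3LYP-D3(BJ)/def2-SVP, in electronic energy in the gas phase, raises the barrier, counted from the minimum at the reactant end of the path, by 6.5 kcal/mol.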